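`[Au+:5]<-1(<-[C:4]2N(C(C)=C(C)N2C)C)<-[C:3](#[C:1]1c1ccc(cc1[NH2:2])-c1cnc(o1)Nc1ccc(cc1)F)C`

Your organic partner is an aryl alkyne, and it sits on gold: C1 and C3 are its triple-bonded carbons, both held by Au5, C3 carries a methyl group, and C1 sits on a benzene ring whose neighbouring ring carbon bears the amino group N2. `[Au+:5]<-1(<-[C:4]2N(C(C)=C(C)N2C)C)<-[C:3](#[C:1]1c1ccc(cc1[NH2:2])-c1cnc(o1)Nc1ccc(cc1)F)C>>[Au:5]([C:1]1=[C:3]([NH2+:2]c2cc(-c3cnc(o3)Nc3ccc(F)cc3)ccc12)C)<-[C:4]1N(C)C(C)=C(C)N1C`. The ring carbon para to the alkyne carries an oxazole ring, and that oxazole bears an amino link to a para-fluorophenyl group. Arrows mark ligand atoms that lend electrons to the metal, and neighbouring carbons with arrows are held side-on as one unit. The energies and geometries were produced by OrbMol v2, which is a neural network potential. In the starting complex Au5 carries a tetramethyl imidazolylidene carbene. What happens here is the attack of an ortho heteroatom on an aryl alkyne bound to gold. Which atoms move? As the drawing has it, C3-N2 forms while Au5-C3 breaks. After the step you see a fused indole ring, with Au5 on C1, the methyl group on C3 and both hydrogens still on N2. The system is a singly charged cation, treated without a counterion.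

The drawing leaves the path open, so ask it some questions. How far apart are N2 and C3? At the saddle point C3-N2 is 2.31 Å, after the step 1.52 Å. Does gold let go of C3 along the way? Au5-C3 runs from 2.21 Å before the step to 2.68 Å at the transition state and to 3.05 Å after the step. And what does gold do at C1? Au5-C1 is 2.09 Å in the transition state, against 2.30 Å before the step and 2.05 Å after the step. What becomes of the bond between the alkyne carbons? C1-C3 is 1.23 Å before the step, 1.26 Å at the saddle and 1.34 Å after the step. How does gold sit on that bond? At the saddle point the angle Au5-C1-C3 comes to 104°; it is 70° before the step and 127° after the step. What about the line from the carbene through gold to C1? The angle C4-Au5-C1 is 176° at the saddle point and 179° after the step.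

What does all this cost? OrbMol v2 aims to copy ωB97M-V/def2-TZVPD; a small network taught at that level on like steps corrected the electronic energies. The electronic energies hold no zero-point energy. Gas-phase electronic energy is meant, counted from the first minimum. From that zero you climb an activation barrier of 14.5 kcal/mol. The barrier comes from one initial conformer. The step ends 6.5 kcal/mol below its start, and you read 21.0 kcal/mol for the reverse step.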